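Each reactant, `C[C@H:7]1[CH:6]=[C:9](c2cccc(F)c2)[CH2:5][C:4]1=[O:1]` and `C[C@H:7]1[CH:6]=[C:9](C=O)[CH2:5][C:4]1=[O:1]`, is a ketone with a five-membered ring that also holds one double bond and one methyl group. The carbonyl carbon C4 is bonded to C5, a methylene carbon, and to C7, which bears the methyl group. C6 and C9 carry the ring double bond, and C9 is also bonded to C5. In the reaction C7-C4 and C5-C4 break, C4 leaves with O1 as carbon monoxide, and the ring opens to a diene. C7-C6 and C9-C5 rise to double bonds, C4-O1 rises to a triple bond, and C6-C9 drops to a single bond. The 3-fluorophenyl member gives `[CH2:5]=[C:9](/[CH:6]=[CH:7]/C)c1cccc(F)c1` and the formyl member gives `[CH2:5]=[C:9](C=O)/[CH:6]=[CH:7]/C`. The two members differ in the group on C9 and in nothing else. That group stands one bond away from C5, on an atom that keeps all its neighbours as drawn.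

The forecaster reasoned that the barrier should depend on how well the group on C9 stabilizes the diene-like electron system of the transition state. A formyl group should delocalize that system effectively as a strong acceptor in direct conjugation. An aryl ring would be only a modest stabilizer here, and its meta fluorine would add hardly anything. The forecaster argued that part of the formyl group's conjugation in the product would already be felt at the transition state. The forecaster expected the formyl member to have the lower barrier and guessed a value for the gap between the two.

Barriers are counted from the reactant at its lowest located minimum; unless something else is named they are given in electronic energy, in the gas phase, at ωB97M-V/def2-TZVP//B3LYP-D3(BJ)/def2-SVP. The blind forecast that the formyl member would have the lower barrier holds: the barrier in electronic energy above the reactant at its lowest located minimum at ωB97M-V/def2-TZVP//B3LYP-D3(BJ)/def2-SVP in the gas phase for the formyl member, 52.9 kcal/mol, is lower than that for the 3-fluorophenyl member, 54.9 kcal/mol. As for the margin, the blind forecast of 1.5 kcal/mol for the gap by which the formyl member would lie below the other, both barriers taken in electronic energy above the reactant at its lowest located minimum at ωB97M-V/def2-TZVP//B3LYP-D3(BJ)/def2-SVP in the gas phase, came out 0.5 kcal/mol too small, which counts as a hit. From one member to the other, the barrier in electronic energy above the reactant at its lowest located minimum at ωB97M-V/def2-TZVP//B3LYP-D3(BJ)/def2-SVP in the gas phase of the 3-fluorophenyl member lies 2.0 kcal/mol above that of the formyl member.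

The group stands on C9, and C9 is bonded to C5. The next bond to ask about is C5-C4. Bond orders are Wiberg bond orders in the IAO basis and charges are IAO charges, at B3LYP-D3(BJ)/def2-SVP. For this bond, the share of its change in bond order that C5-C4 has made at the transition state of the formyl member, 47%, is smaller than that at the transition state of the 3-fluorophenyl member, 54%. C7 bears the methyl group in both members, and for C7-C4 the share of its change in bond order that C7-C4 has made at the transition state of the 3-fluorophenyl member, 62%, is smaller than that at the transition state of the formyl member, 71%. Within one member the two bonds can also be set side by side: C7-C4 is further along than C5-C4 at the transition state of the formyl member. The transition state is central in both members. Among the charges, the two members are about the same in the charge on C7 and the charge on C4, all at the transition state. The two transition states show a charge of -0.27 e on C5 at the transition state of the 3-fluorophenyl member and a charge of -0.25 e on C5 at the transition state of the formyl member. Where the step ends, the reaction energy in electronic energy between the separate, relaxed molecules of the two sides at ωB97M-V/def2-TZVP//B3LYP-D3(BJ)/def2-SVP in the gas phase for the formyl member, 24.5 kcal/mol, and that for the 3-fluorophenyl member, 24.8 kcal/mol, are about the same. For comparison, the barrier in electronic energy above the reactant at its lowest located minimum at B3LYP-D3(BJ)/def2-SVP in the gas phase for the formyl member, 49.6 kcal/mol, is lower than that for the 3-fluorophenyl member, 52.9 kcal/mol.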